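Question: how high is the barrier for the addition of `[O-][N+]#CC(F)(F)F` to `CC(C)=CCl`, and what does that number depend on?

Start from the drawing. In `FC(F)(F)[C:7]#[N+:1][O-:6]` the carbon C7 carries a trifluoromethyl group and is joined to N1, which bears the formal positive charge, while O6 bears the negative one. In `C[C:8](C)=[CH:9]Cl` C8 carries two methyl groups, and C9 carries chlorine and one hydrogen. C7-C8 forms and O6-C9 forms, which gives the ring of `CC1(C)C(C(F)(F)F)=NO[C@@H]1Cl`. At the transition state the reacting atoms form a ring of five atoms.

The forecaster reasoned that the trifluoromethyl group would make the dipole the electrophilic partner. It reasoned that the methyl-bearing alkene would offer a reasonable orbital match to such a dipole. The meeting of the trifluoromethyl group with the two methyl groups was expected to make the climb harder than for a plain alkene. For the reaction energy the forecaster argued that two new sigma bonds would replace two pi bonds, and that the gain should be tempered slightly by the substituents on the new ring.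

Now the energies need a convention: what follows is electronic energy at ωB97M-V/def2-TZVP on geometries from B3LYP-D3(BJ)/def2-SVP in the gas phase wherever nothing else is named, with each barrier counted from the separated molecules. For the saddle point the calculation finds a barrier of 15.6 kcal/mol in electronic energy above the separated molecules at ωB97M-V/def2-TZVP//B3LYP-D3(BJ)/def2-SVP in the gas phase. On this climb, the blind forecast of 15.0 kcal/mol for the barrier in electronic energy above the separated molecules at ωB97M-V/def2-TZVP//B3LYP-D3(BJ)/def2-SVP in the gas phase lies 0.6 kcal/mol under the calculated value and counts as a hit. The ring closure comes with a -55.5 kcal/mol reaction energy in electronic energy between the separate, relaxed molecules of the two sides at ωB97M-V/def2-TZVP//B3LYP-D3(BJ)/def2-SVP in the gas phase. The blind forecast of -45.0 kcal/mol for the reaction energy in electronic energy between the separate, relaxed molecules of the two sides at ωB97M-V/def2-TZVP//B3LYP-D3(BJ)/def2-SVP in the gas phase lies 10.5 kcal/mol over the calculated value.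

The starting point of the count comes next. The two partners form a complex on the way to the saddle point, and from there the same saddle point has a barrier of 20.2 kcal/mol in electronic energy above the complex of the two partners at ωB97M-V/def2-TZVP//B3LYP-D3(BJ)/def2-SVP in the gas phase. The geometry's own level has both zeros as well: counted from the complex of the two partners the barrier in electronic energy at B3LYP-D3(BJ)/def2-SVP in the gas phase is 7.1 kcal/mol higher than counted from the separated molecules. One caution: in a basis of this size each partner borrows the other's basis functions once the two are close, which lowers the complex and the transition state by a few kcal/mol against the separated molecules (basis-set superposition).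

The level of theory remains. With the geometries left untouched, keeping the structures of the saddle point and of the minima on both sides as B3LYP-D3(BJ)/def2-SVP gave them, the barrier in electronic energy above the separated molecules in the gas phase is 9.8 kcal/mol at B3LYP-D3(BJ)/def2-SVP, 14.6 kcal/mol at M06-2X/6-311+G(d,p), 14.0 kcal/mol at PBE0-D3(BJ)/def2-TZVP, 14.3 kcal/mol at ωB97X-D/def2-SVP and 15.6 kcal/mol at ωB97M-V/def2-TZVP. Each shift can be quoted against the geometry's own level. To begin, set against B3LYP-D3(BJ)/def2-SVP, M06-2X/6-311+G(d,p)//B3LYP-D3(BJ)/def2-SVP raises the barrier, counted from the separated molecules, by 4.8 kcal/mol, both in electronic energy in the gas phase. Likewise, set against B3LYP-D3(BJ)/def2-SVP, PBE0-D3(BJ)/def2-TZVP//B3LYP-D3(BJ)/def2-SVP raises the barrier, counted from the separated molecules, by 4.2 kcal/mol, both in electronic energy in the gas phase. Finally, set against B3LYP-D3(BJ)/def2-SVP, ωB97X-D/def2-SVP//B3LYP-D3(BJ)/def2-SVP raises the barrier, counted from the separated molecules, by 4.5 kcal/mol, both in electronic energy in the gas phase.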